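The forecaster pictured both hydrogens of the nitrogen-nitrogen compound in flight at once, each passing to one end of the carbon-nitrogen double bond of the other molecule. As drawn, `[NH2:8][NH2:9]` meets `[H]/[N:5]=[C:6](\N)ON`, and the products are `NO[CH:6](N)[NH2:5]` and `[H]/[N:8]=[N:9]\[H]`. C6-H9 forms and N5-H8 forms. N9-H9 breaks and N8-H8 breaks. The reacting atoms close a ring of six at the transition state.

What height would such a step have? The forecaster reasoned that the donor of the two hydrogens should be a reluctant one. It reasoned that the double bond would be stabilised by the amino and aminooxy groups next to it. The forecaster concluded that the reaction should be roughly thermoneutral, and that the barrier would be high.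

How would the hydrogens stand at the top? The forecaster thought that H8 should travel like a proton toward the basic N5, and that this transfer would be about midway. It reasoned that H9 should arrive at carbon more like a hydride, and that its bond to N9 would already be stretched. The forecaster judged that making and breaking would be about equally complete, so it expected a central transition state.

Now the names used from here on: partner A is `[NH2:8][NH2:9]`, which bears H8, H9, N8 and N9, and partner B is `[H]/[N:5]=[C:6](\N)ON`, which bears N5 and C6.

The geometry comes next. The optimised saddle point has a single imaginary frequency of 1309i cm-1, and in it the hydrogen bound for nitrogen shows N5-H8 measuring 1.15 Å at the transition state. On that distance, the forecast of 1.30 Å for N5-H8 came out 0.15 Å too long, which counts as a hit.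

The bond that H8 leaves is found as N8-H8 measuring 1.45 Å, against N8-H8 measuring 1.03 Å at the reactant end of the path.

Then the other hydrogen. Its old bond appears as N9-H9 measuring 1.22 Å at the transition state. The forecast of 1.35 Å for N9-H9 came out 0.13 Å too long, which counts as a hit. The new bond to carbon is found as C6-H9 measuring 1.44 Å, to be set beside C6-H9 measuring 1.11 Å at the product end of the path.

How far have the bonds changed? A convention is needed here: by bond order is meant the Wiberg bond order in the IAO basis, by charge the IAO charge, at B3LYP-D3(BJ)/def2-SVP. For the two bonds of H8, N5-H8 has covered 66% of the way to its product bond order at the transition state, and N8-H8 has covered 67% of the way to its product bond order. For the two bonds of H9, C6-H9 has covered 39% of the way to its product bond order, and N9-H9 has covered 39% of the way to its product bond order. Over all of them, on average the four forming and breaking bonds stand at 53% of their change in bond order. As to where the saddle point lies, the blind forecast that the transition state would be central holds: the saddle point is central.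

What does it cost to bring the two molecules into this shape? The convention for the energies: the level is M06-2X/def2-TZVP//B3LYP-D3(BJ)/def2-SVP in the gas phase and the energies are given in electronic energy, unless something else is named; a barrier is counted from the complex of the two partners. Reshaping the hydrogen donor takes 69.6 kcal/mol of electronic energy to distort partner A into its transition-state shape at B3LYP-D3(BJ)/def2-SVP in the gas phase. The other molecule needs 26.0 kcal/mol of electronic energy to distort partner B into its transition-state shape at B3LYP-D3(BJ)/def2-SVP in the gas phase. Set against these costs is an electronic interaction energy of -50.9 kcal/mol between the two distorted partners at the transition state at B3LYP-D3(BJ)/def2-SVP in the gas phase.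

Where does the path end? The calculation finds a reaction energy of 27.9 kcal/mol in electronic energy between the minima at the two ends of the path at M06-2X/def2-TZVP//B3LYP-D3(BJ)/def2-SVP in the gas phase. At this level and between these minima, the reaction runs further uphill than the roughly thermoneutral one that the forecaster expected.

How high is the climb itself? A second functional on the same geometries gives a barrier in electronic energy above the complex of the two partners at ωB97M-V/def2-TZVP//B3LYP-D3(BJ)/def2-SVP in the gas phase that comes to 66.9 kcal/mol. The reference method yields a barrier in electronic energy above the complex of the two partners at M06-2X/def2-TZVP//B3LYP-D3(BJ)/def2-SVP in the gas phase that comes to 65.7 kcal/mol. The blind forecast of 38.0 kcal/mol for the barrier in electronic energy above the complex of the two partners at M06-2X/def2-TZVP//B3LYP-D3(BJ)/def2-SVP in the gas phase came out 27.7 kcal/mol too low.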